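Methoxy member: `CO[C:6]([CH:3]=[CH2:2])=[CH2:7].O=C1C=CC(=O)[CH:1]=[C:4]1Br>>CO[C:6]1=[CH:3][CH2:2][C@:4]2(Br)C(=O)C=CC(=O)[C@@H:1]2[CH2:7]1`

Methyl member: `C[C:6]([CH:3]=[CH2:2])=[CH2:7].O=C1C=CC(=O)[CH:1]=[C:4]1Br>>C[C:6]1=[CH:3][CH2:2][C@:4]2(Br)C(=O)C=CC(=O)[C@@H:1]2[CH2:7]1`

As drawn, from left to right, either reaction is a Diels-Alder reaction.

The one change: the methoxy member has a methoxy group on C6 of the diene, and the methyl member has a methyl group on that same carbon. Everything else in the two starting drawings is shared. The diene is a four-carbon chain running C2, C3, C6, C7, with double bonds at C2-C3 and C6-C7 and a single bond at C3-C6. Its partner in both members is bromobenzoquinone, a six-membered ring with two carbonyl groups opposite each other and two carbon-carbon double bonds. The one that reacts is C4-C1, where C4 carries the bromine and C1 a hydrogen.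

Two bonds form in each member: C2-C4 forms and C7-C1 forms. The drawing shows no bond breaking outright. C2-C3 drops to a single bond, C6-C7 drops to a single bond, C4-C1 drops to a single bond, and C3-C6 rises to a double bond.

The varied group sits on C6, an inner carbon of the diene that takes on no new partner. C6 is bonded directly to C7, which gains the new bond to C1. C2, the other diene end, lies two bonds from C6 by way of C3.

Each product has a new six-membered ring of C2, C3, C6, C7, C1 and C4, fused at C4 and C1 to the old quinone ring. That old ring keeps both carbonyl groups and its other double bond. The varied group stays on C6, now a carbon of the new ring's double bond, and the bromine stays on C4.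

Either member's barrier starts from the separated molecules; gaps of 1.0 kcal/mol or less are left uncalled; the geometries come from B3LYP-D3(BJ)/def2-SVP for both levels; all barriers here are electronic energies in the gas phase.

At B3LYP-D3(BJ)/def2-SVP the barrier is 4.8 kcal/mol for the methoxy member and 6.0 kcal/mol for the methyl member; the methoxy member's is the lower by 1.2 kcal/mol.

At B3LYP-D3(BJ)/def2-TZVP one finds a barrier of 9.1 kcal/mol for the methoxy member and of 10.2 kcal/mol for the methyl member: the two lie 1.1 kcal/mol apart, and the methoxy member has the lower barrier.

With the change of level the methoxy member's barrier moves by +4.3 kcal/mol and the methyl member's by +4.2 kcal/mol; taken as the methyl member's barrier less the methoxy member's, the gap is +1.2 kcal/mol at B3LYP-D3(BJ)/def2-SVP and +1.1 kcal/mol at B3LYP-D3(BJ)/def2-TZVP, a move of 0.1 kcal/mol.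

Across 3,505 counted pairs of 3,749 reactions in this class, the median size of a barrier's move is 4.1 kcal/mol, that of a gap's move 0.3 kcal/mol; 0.7 kcal/mol or less is the move of eight gaps in ten; where the gap is called at B3LYP-D3(BJ)/def2-SVP, in 2,051 pairs, the order holds at B3LYP-D3(BJ)/def2-TZVP in 1,809, turns in 2 and is too close to call in 240; this pair is one of those counted.

Should a further pair of this class come up, the gap at B3LYP-D3(BJ)/def2-TZVP is estimated as the gap at B3LYP-D3(BJ)/def2-SVP, plus or minus 0.7 kcal/mol in eight cases of ten; the barriers themselves move at least twice as far: 4.1 kcal/mol in the median against 0.3 kcal/mol; the 0.7 kcal/mol comes from the spread of the gaps' moves and says nothing of the error of either level.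

Here the gap moves by 0.1 kcal/mol, which is within the allowance of 0.7 kcal/mol; the methoxy member has the lower barrier at B3LYP-D3(BJ)/def2-SVP and at B3LYP-D3(BJ)/def2-TZVP alike: the order holds.

How often such an estimate holds was counted on some computed cases of the class; for further cases it may hold less often.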